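The forecaster thought of a cycloreversion at first sight of the cage, with dinitrogen expected to leave in one go. Before going on, here is what the drawing itself says. The reactant is `C[C@@:5]12[C@H](C3CCC3)C[C@@H:7]([N:8]=[N:9]1)[N:2]=[N:4]2`. It is a bicycle with two bridgeheads: C5, which carries the methyl group, and C7, which carries a hydrogen. Three bridges span them: the azo unit of N2 and N4, the azo unit of N8 and N9, and a two-carbon bridge that bears the cyclobutyl group. C5 is bonded to N4 and N9, and C7 is bonded to N2 and N8.

In this step C5-N4 breaks and N2-C7 breaks. C5-N9 rises to a double bond, and C7-N8 rises to a double bond. N8-N9 drops to a single bond, and N4-N2 rises to a triple bond. What stays is the six-membered ring of `CC1=NN=CC[C@H]1C1CCC1`, and what leaves is `N#N`.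

Now the reasoning from the structures alone. The forecaster reasoned that the cage and the new triple bond would supply a strong driving force. The forecaster concluded that so strongly driven a fragmentation would have a transition state resembling the reactant, and it reasoned that the saddle point would be early. The forecaster judged that the barrier would be low for a pericyclic fragmentation, and it reasoned that two bonds stretching at once would keep the barrier from vanishing. The two breaking bonds were not expected to be equivalent. The forecaster argued that fully substituted C5 would have the weaker bond, since C7 bears only a hydrogen. C5-N4 should therefore be slightly longer at the saddle point than N2-C7, while both should be clearly stretched.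

From here on, only what the calculation gives. The saddle point exists as a proper one, with a single imaginary frequency of 534i cm-1. Energies need their convention written down once: what follows is electronic energy at ωB97M-V/def2-TZVP on geometries from B3LYP-D3(BJ)/def2-SVP in the gas phase wherever nothing else is named, with each barrier counted from the reactant at its lowest located minimum. The step as a whole comes to a -35.8 kcal/mol reaction energy in electronic energy between the separate, relaxed molecules of the two sides at ωB97M-V/def2-TZVP//B3LYP-D3(BJ)/def2-SVP in the gas phase.

Next question: how high is the pass? Keeping the structures of the saddle point and of the minima on both sides as B3LYP-D3(BJ)/def2-SVP gave them, the barrier in electronic energy above the reactant at its lowest located minimum in the gas phase is 10.1 kcal/mol at B3LYP-D3(BJ)/def2-SVP, 9.9 kcal/mol at B3LYP/6-31G(d), 8.9 kcal/mol at B3LYP-D3(BJ)/def2-TZVP, 12.8 kcal/mol at PBE0-D3(BJ)/def2-TZVP and 13.1 kcal/mol at ωB97M-V/def2-TZVP. The blind forecast of 17.0 kcal/mol for the barrier in electronic energy above the reactant at its lowest located minimum at ωB97M-V/def2-TZVP//B3LYP-D3(BJ)/def2-SVP in the gas phase came out 3.9 kcal/mol too high.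

Does the medium move that? Going from the gas phase to the SMD (solvation model based on density) continuum model of acetonitrile at B3LYP-D3(BJ)/def2-SVP, in electronic energy, moves the barrier, counted from the reactant at its lowest located minimum, by 0.3 kcal/mol, which counts as about the same. The other medium gets the same treatment: going from the gas phase to the SMD (solvation model based on density) continuum model of toluene at B3LYP-D3(BJ)/def2-SVP, in electronic energy, moves the barrier, counted from the reactant at its lowest located minimum, by 0.2 kcal/mol, which counts as about the same.

Now the geometry of the two bonds that go. Start at C5, the bridgehead with the methyl group. The path opens with C5-N4 at 1.48 Å at the reactant end of the path and reaches C5-N4 at 1.83 Å at the transition state. The forecast of 2.08 Å for C5-N4 came out 0.25 Å too long.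

The other bridgehead, C7, carries the hydrogen. Its bond to N2 appears as N2-C7 at 1.47 Å at the reactant end of the path and then as N2-C7 at 1.80 Å at the transition state. The forecast of 1.98 Å for N2-C7 came out 0.18 Å too long. Setting the two side by side, C5-N4 at the transition state, 1.83 Å, and N2-C7, 1.80 Å, are about the same.

Lengths are one view of the bonds, and electron counts are another. Definitions for what comes next: charges are IAO charges and bond orders are Wiberg bond orders in the IAO basis, at B3LYP-D3(BJ)/def2-SVP. The saddle point carries a C5-N4 bond order of 0.54 at the transition state and an N2-C7 bond order of 0.57. The bond order of C5-N4 at the transition state, 0.54, and that of N2-C7, 0.57, are about the same. On the ring side there are a C5-N9 bond order of 1.26 at the transition state and a C7-N8 bond order of 1.28, beside an N8-N9 bond order of 1.54. The leaving pair has an N4-N2 bond order of 2.34.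

Charges go in pairs here, each atom's reactant value beside its saddle-point value. The first bridgehead has C5 with a charge of 0.15 e at the reactant end of the path and C5 with a charge of 0.16 e at the transition state. The second has C7 with a charge of 0.02 e at the reactant end of the path and C7 with a charge of 0.02 e at the transition state. One leaving nitrogen has N4 with a charge of -0.12 e at the reactant end of the path and N4 with a charge of -0.06 e at the transition state. Its partner has N2 with a charge of -0.12 e at the reactant end of the path and N2 with a charge of -0.05 e at the transition state.

What remains is the motion across the pass. Along the path the bonds change in one stage, and along the path C5-N4 and N2-C7 change together. In the motion at the saddle point itself, C5-N4 makes up 47% of the stretching of the two breaking bonds in the imaginary mode, and N2-C7 makes up 53% of the stretching of the two breaking bonds in the imaginary mode.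

How far have the bonds come at that point? C5-N4 stands at 44% of its change in bond order at the transition state, and N2-C7 stands at 42% of its change in bond order. C5-N4 and N2-C7 are about equally far along at the transition state. The two breaking bonds have made 43% of their change in bond order on average at the transition state. The blind forecast that the transition state would be early does not hold: the saddle point is central.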